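`C[c:1]1[n:10][n:6][cH:11][n:3][n:4]1.C[C:9](C=O)=[CH2:2]>>C[C@:1]12[N:10]=[N:6][C@H:11]([N:3]=[N:4]1)[C@@:9](C)(C=O)[CH2:2]2`

`C[c:1]1[n:10][n:6][cH:11][n:3][n:4]1.C[C:9](C)=[CH2:2]>>C[C@:1]12[N:10]=[N:6][C@H:11]([N:3]=[N:4]1)[C:9](C)(C)[CH2:2]2`

Taken from left to right as drawn, each of the two reactions is a Diels-Alder reaction of an azine with an alkene or allene.

The one change between the two drawings is a group on C9: a formyl group in the formyl member, a methyl group in the methyl member. On the left-hand side of each reaction stand two molecules. One is the azine, a six-membered ring of C1, N10, N6, C11, N3 and N4, with a methyl group on C1 and a hydrogen on C11. The other is an alkene, whose double bond C2-C9 joins a methylene end, C2, to C9, and C9 also bears a methyl group beside the changed group. On the right-hand side stands one molecule, a bridged bicycle with C1 and C11 as bridgeheads and three two-atom bridges between them: N10 and N6, N4 and N3, C2 and C9. In both members C1-C2 and C11-C9 are new bonds. C2-C9 drops to a single bond; C1-N4, C1-N10, N3-C11 and N6-C11 drop to single bonds; N4-N3 and N10-N6 rise to double bonds. No bond is lost outright. The changed group sits on C9 on each side: directly on an atom whose bonds change, in the alkene at one end of the double bond, in the product on the ring carbon bonded to C11 and C2.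

Both reaction energies are defined alike: the difference between the separate, relaxed molecules of the two sides, with the left-hand side subtracted; which member has the lower, that is the more negative, reaction energy is said only for differences above 1.0 kcal/mol; the level B3LYP-D3(BJ)/def2-SVP and the gas phase are common to the four reaction energies; the four numbers rest on the structures optimised at B3LYP-D3(BJ)/def2-SVP, on which the harmonic frequencies are computed at the same level; each free energy is that of ideal gases at 1 atm and 298.15 K; two molecules end as one in both reactions: translation and rotation are given up for vibration, a loss of entropy that the free energy counts and the electronic energy does not. In electronic energy the formyl member shows a reaction energy of -16.5 kcal/mol, the methyl member one of -21.1 kcal/mol; the difference comes to 4.6 kcal/mol, and the lower value belongs to the methyl member. In free energy the reaction energy of the formyl member is 3.0 kcal/mol and that of the methyl member -1.4 kcal/mol; the difference comes to 4.4 kcal/mol, and the lower value belongs to the methyl member. The difference, the methyl member's reaction energy less the formyl member's, is itself a reaction energy: that of a formal exchange, the methyl member's reaction run forwards and the formyl member's run backwards. Between electronic energy and free energy the shifts in reaction energy are +19.5 kcal/mol for the formyl member, +19.7 kcal/mol for the methyl member; the difference was -4.6 kcal/mol and becomes -4.4 kcal/mol: a change of 0.2 kcal/mol. The count for this class covers 319 pairs built from 277 reactions: this change of the kind of energy shifts a reaction energy by 18.9 kcal/mol and the difference within a pair by 0.6 kcal/mol, median sizes; in eight pairs out of ten the difference changes by at most 1.1 kcal/mol; for the 233 pairs that can be ranked in electronic energy, the ranking in free energy is the same in 213, reversed in none and too close to call in 20; this pair was itself counted for the class. If a further pair from the class is to be judged, the difference in electronic energy is kept as the estimate in free energy, with 1.1 kcal/mol either way covering eight cases out of ten; the ranking is kept in 213 of 233 ranked pairs; a difference changes by 0.6 kcal/mol in the median, a reaction energy on its own shifts by 18.9 kcal/mol: at least twice as much; agreement between the two settings is counted; the accuracy of the harmonic treatment is a separate matter. Carried over unchanged, this pair's difference would be off by 0.2 kcal/mol, within the 1.1 kcal/mol allowed; and the methyl member keeps the lower reaction energy from electronic energy to free energy.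

How often such an estimate holds was counted on some computed cases of the class; for further cases it may hold less often.

For steps of this kind the more reliable ωB97M-V/def2-TZVP puts the electronic reaction energy about 4 kcal/mol lower than B3LYP-D3(BJ)/def2-SVP does, which would make it about -20 kcal/mol for the formyl member and about -25 kcal/mol for the methyl member. In free energy that makes about -1 kcal/mol for the formyl member, too near zero to call uphill or downhill.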